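What happens to this ring in the step below, and how high is its barrier?

Look at the groups around the reacting atoms in the drawing: `CC(C)C[C:2]1=[CH:6][CH2:9]N(C)[CH2:3]1>>CC(C)C[c:2]1[cH:6][cH:9]n(C)[cH:3]1.[H][H]`. As drawn, from left to right, this step is a loss of dihydrogen from a five-membered ring (a 1,4-elimination across the ring).

The reactant `CC(C)C[C:2]1=[CH:6][CH2:9]N(C)[CH2:3]1` is a five-membered ring of four carbons and one nitrogen, with one carbon-carbon double bond in it. The nitrogen carries a methyl group and has a ring carbon on either side, C3 and C9. Each of these two carbons is a methylene carbon: C3 bears H3 and a second hydrogen, and C9 bears H9 and a second hydrogen. C3 is bonded to C2, and C9 is bonded to C6. C2 and C6 are the two ends of the double bond. C2 carries the isobutyl group and bears no hydrogen, whereas C6 bears one hydrogen. The two methylene carbons therefore have different neighbours: C3 stands next to the substituted carbon C2, and C9 stands next to C6. The isobutyl group and the methyl group have no bond on the list of changes.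

Now take the changes one bond at a time. C3-H3 breaks, and H9-C9 breaks. H9-H3 forms, and the two hydrogens end up as one molecule of dihydrogen, `[H][H]`. In the ring, C2-C3 rises to a double bond, C9-C6 rises to a double bond, and C6-C2 drops to a single bond. New in the product `CC(C)C[c:2]1[cH:6][cH:9]n(C)[cH:3]1` is a pyrrole ring, in which C3 and C9 now bear one hydrogen each.

Counted from the reactant at its lowest located minimum; in this class one molecule passes through the saddle point; all at B3LYP-D3(BJ)/def2-SVP in the gas phase, the geometries and harmonic frequencies too. Vibrations keep half a quantum each even at absolute zero: the zero-point energy; its change on the way to the saddle point goes into the barrier. A correction of -4.5 kcal/mol leads from 45.6 kcal/mol in electronic energy to 41.1 kcal/mol with zero-point energy. 159 reactions counted for the class: a median correction of -4.6 kcal/mol, four in five between -5.1 kcal/mol and -4.5 kcal/mol. What to try on a further reaction of the class: take off 4.6 kcal/mol, allow a margin of 0.5 kcal/mol; at least four cases in five stayed inside that. What the median correction gives here, 41.0 kcal/mol, misses the computed 41.1 kcal/mol by 0.1 kcal/mol: inside the margin.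

How often such an estimate holds was counted on some computed cases of the class; for further cases it may hold less often.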